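How far along its path does the saddle point of this step lie, and where does that stand among steps of its own class?

Let us begin with what the drawing carries at the reacting atoms, and take it slowly. The reaction is `Clc1cccc([C@@H:3]2[CH:4]=[CH:1][CH2:6][CH:11]=[CH:2]2)c1>>Clc1cccc(-[c:3]2[cH:4][cH:1][cH:6][cH:11][cH:2]2)c1.[H][H]`. On the left stands one molecule, `Clc1cccc([CH:3]2[CH:4]=[CH:1][CH2:6][CH:11]=[CH:2]2)c1`. Its central ring has six carbons and two double bonds. C3 bears H3 and a chlorophenyl group, with the chlorine meta to the link between the two rings. That group is the one substituent on the central ring. C6 lies across the ring from C3 and bears H6 and a second hydrogen, with no other group. The neighbours of C3 are C4 and C2, and the neighbours of C6 are C1 and C11. Each of these four ring carbons bears one hydrogen and belongs to a double bond: C4 is joined doubly to C1, and C2 is joined doubly to C11.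

As drawn, from left to right, this step is a loss of dihydrogen from a cyclohexa-1,4-diene to an arene.

Now trace the atoms from left to right. H3 and H6 begin on two different ring carbons and end as one molecule, `[H][H]`. One bond forms in this step, and that is H3-H6. Two bonds break, and these are H3-C3 and C6-H6. The other hydrogen on C6 stays in place, and so does the chlorophenyl group on C3. The remaining changes lie in the central ring. C3-C4, C3-C2, C1-C6 and C6-C11 are drawn as single bonds on the left, and each gains double-bond character. C4-C1 and C11-C2 are drawn as double bonds on the left, and each gives up double-bond character. On the right, all six bonds of that ring belong to an arene ring, and the second product is `Clc1cccc(-c2ccccc2)c1`, a phenyl ring joined to the chlorophenyl ring. The chlorine stands on the same carbon in both drawings.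

Energies are electronic, at B3LYP-D3(BJ)/def2-SVP in the gas phase, counted from the minimum at the reactant end of the path; how far a bond has come means the share made of its change in Wiberg bond order between the path's two ends. The step has a barrier of 45.3 kcal/mol and a reaction energy of -6.3 kcal/mol. The saddle point has H3-H6 at 1.05 Å (bond order 0.40), H3-C3 at 1.50 Å (bond order 0.46) and C6-H6 at 1.46 Å (bond order 0.49). On the mean the three forming and breaking bonds have come 46% of their way at the saddle point; the 45 steps of its class computed alike show a median of 47%, eight of ten between 46% and 48%: this step lies at the lower edge of that span. Halved at the median of their reaction energies, -3.4 kcal/mol, these steps show a median of 46% at the saddle points of the more downhill half and of 48% in the other half: in this class the bonds have come less far at the saddle points of the more downhill steps; this step is of the more downhill half. Three classes computed alike, in the order of their median reaction energies, each with that median and with the median of how far the bonds have come at its saddle points: 274 steps of the kind a retro-Diels-Alder loss of dinitrogen from a 3,6-dihydropyridazine to a diene: -31.5 kcal/mol, 38%; 90 steps of the kind a Wolff rearrangement: -23.2 kcal/mol, 40%; this step's own class, 45 steps: -3.4 kcal/mol, 47%. At the more reliable ωB97M-V/def2-TZVP the median reaction energy for the Wolff rearrangement would be about -33 kcal/mol in place of -23.2 kcal/mol.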